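Notes to self on `O=C[C@H]1[C@H](c2ccco2)[C@H:3]2[C:5](=O)[O:6][C@@H:1]1[CH:7]=[CH:2]2>>O=[C:5]=[O:6].O=C[C@H]1[C@H](c2ccco2)[CH:3]=[CH:2][CH:7]=[CH:1]1`, reading the groups at the reacting atoms straight off the drawing: the ring carbon next to C1 carries a formyl group, and the ring carbon next to C3 carries a furan ring, bonded through the furan carbon beside its oxygen.

The step drawn here, read from left to right, is a retro-Diels-Alder loss of carbon dioxide from the bicyclic adduct of a 2-pyrone and an alkene.

The adduct is a bicycle with C1 and C3 as its bridgeheads, each bearing one hydrogen. Three bridges of two atoms join them. One is the lactone bridge, with C5 as the carbonyl carbon bonded to C3 and O6 bonded to C1. One is the alkene bridge, with C2 bonded to C3 and C7 bonded to C1, each alkene carbon bearing one hydrogen. The third is the saturated bridge of the formyl-bearing and furan-bearing carbons. Any two bridges and the bridgeheads make a six-membered ring.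

Two bonds break: C3-C5 and C1-O6. O6-C5 rises to a double bond, and with the carbonyl oxygen already on C5 that fragment leaves as carbon dioxide. The organic product is a cyclohexadiene: C3-C2 rises to a double bond, C7-C1 rises to a double bond, and C2-C7 drops to a single bond between them. C1 and C3, drawn as stereocentres in the adduct, are now alkene carbons, each bearing one hydrogen.

Electronic energies in the gas phase, barriers from the reactant at its lowest located minimum; both levels on geometries from B3LYP-D3(BJ)/def2-SVP. 33.3 kcal/mol at B3LYP/def2-SVP, 32.4 kcal/mol at B3LYP-D3(BJ)/def2-SVP: this step's barrier moves by -0.9 kcal/mol between the two. That move has a median of -0.3 kcal/mol in its class (244 steps computed alike) and runs from -0.7 kcal/mol to +0.2 kcal/mol in eight of ten: this step lies under the lower end of that span. The class's median move, -0.3 kcal/mol, is small: what counts on a next step of this class computed alike is the allowance: the barrier at B3LYP/def2-SVP with the median added came within 0.5 kcal/mol of the barrier at B3LYP-D3(BJ)/def2-SVP in eight of ten or more of these steps. With nothing added this step's barriers at B3LYP/def2-SVP and at B3LYP-D3(BJ)/def2-SVP lie 0.9 kcal/mol apart; adding the median gives 33.0 kcal/mol and leaves 0.6 kcal/mol: outside the allowance. This step is not among the 244 steps counted.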